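`COC(=O)C[NH2+:4][BH3-:5].COC[CH:6]=[O:2]>>COC(=O)C[NH:4][BH2:5].COC[CH2:6][OH:2]`

`COC(=O)C[NH2+:4][BH3-:5].C1CC1[CH:6]=[O:2]>>COC(=O)C[NH:4][BH2:5].C1CC1[CH2:6][OH:2]`

As drawn, from left to right, either reaction is a transfer of two hydrogens from an amine borane to a carbonyl group.

Both reactions share one hydrogen source, the amine borane, in which N4 carries H4 and one other hydrogen, B5 carries H5 and two other hydrogens, and a methylene links N4 to a methyl ester group. As drawn, N4 bears a positive formal charge and B5 a negative one. The partner in each reaction is an aldehyde whose carbon C6 carries one hydrogen and is doubly bonded to O2: methoxyacetaldehyde in the methoxymethyl member, cyclopropanecarbaldehyde in the cyclopropyl member. In both reactions, H4-O2 and H5-C6 form, H4-N4 and B5-H5 break, and C6-O2 drops to a single bond. B5 and N4 stay bonded to each other, and neither carries a formal charge in the product. The one group that differs stands directly on C6, an atom that gains a bond: the methoxymethyl group in one member, the cyclopropyl group in the other. The ring of the cyclopropyl member has three carbons. The products are the neutral aminoborane, common to both reactions, and an alcohol with O2 as its hydroxyl oxygen and the former H5 on C6: methoxyethanol from the methoxymethyl member, cyclopropylmethanol from the cyclopropyl member.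

A barrier means, for both members, the height above the separated molecules; electronic energy and the gas phase apply to every barrier here; no structure is optimised anew for either level: the geometries are those of B3LYP-D3(BJ)/def2-SVP; a gap is called only where it is larger than 1.0 kcal/mol.

At M06-2X/def2-TZVP, the methoxymethyl member has a barrier of 2.3 kcal/mol and the cyclopropyl member one of 7.4 kcal/mol: the methoxymethyl member has the lower barrier, by 5.1 kcal/mol.

The barriers at ωB97M-V/def2-TZVP are 4.0 kcal/mol for the methoxymethyl member and 8.9 kcal/mol for the cyclopropyl member: the two lie 4.9 kcal/mol apart, and the methoxymethyl member has the lower barrier.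

The change from M06-2X/def2-TZVP to ωB97M-V/def2-TZVP moves the methoxymethyl member's barrier by +1.7 kcal/mol and the cyclopropyl member's by +1.5 kcal/mol; the gap, the cyclopropyl member's barrier less the methoxymethyl member's, goes from +5.1 kcal/mol to +4.9 kcal/mol: a move of 0.2 kcal/mol.

With 85 pairs of 88 reactions of this class counted, a barrier's move has a median size of 1.9 kcal/mol, a gap's move one of 0.2 kcal/mol, and eight of ten gaps move by no more than 0.3 kcal/mol; counted over the 49 pairs whose gap is called at M06-2X/def2-TZVP: the same order at ωB97M-V/def2-TZVP in 48, the other order in none, too close to call in 1; this pair is one of those counted.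

Turning to a further pair of the class, the gap at ωB97M-V/def2-TZVP is estimated as the gap at M06-2X/def2-TZVP, plus or minus 0.3 kcal/mol in eight cases of ten; a barrier by itself moves by 1.9 kcal/mol in the median, at least twice as far as a gap (0.2 kcal/mol); these numbers are on the change of level alone, not on how true either level is.

This pair's own move of the gap, 0.2 kcal/mol, lies within the 0.3 kcal/mol that covers eight cases of ten; the methoxymethyl member has the lower barrier at M06-2X/def2-TZVP and at ωB97M-V/def2-TZVP alike: the order holds.

How often such an estimate holds was counted on some computed cases of the class; for further cases it may hold less often.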